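`COc1ccc([C:2]([O:8][CH2:7][CH:1]=[CH2:9])=[S:4])cc1`

How high is the barrier of this step, and which of its several numbers should I quote?

Let us begin with the structures. C2 carries the aryl ring with its para methoxy group, a doubly bonded sulfur S4 and a singly bonded oxygen O8. O8 is bonded to the methylene carbon C7, C7 to C1, and C1 by a double bond to the terminal carbon C9. Drawn out, the step is `COc1ccc([C:2]([O:8][CH2:7][CH:1]=[CH2:9])=[S:4])cc1>>COc1ccc([C:2](=[O:8])[S:4][CH2:9][CH:1]=[CH2:7])cc1`.

The step drawn here, read from left to right, is a concerted [3,3] rearrangement of an O-allylic thiono compound to the S-allylic thiolo compound.

S4-C9 forms and O8-C7 breaks. C2-O8 rises to a double bond and S4-C2 drops to a single bond. C7-C1 rises to a double bond and C1-C9 drops to a single bond. In the transition state the reacting atoms form a ring of six atoms, in a boat.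

What would one expect from this drawing alone? The forecaster reasoned that a carbon-oxygen double bond should be much stronger than a carbon-sulfur double bond. It expected the product side to lie below the reactant side on that account. The forecaster reasoned that the large polarisable sulfur should attack C9 readily. The forming carbon-oxygen double bond should give early stabilisation. The methoxy-bearing ring should help by feeding electron density into the thiocarbonyl. The forecaster judged that a boat should cost extra against a chair through eclipsing along the forming and breaking bonds. It reasoned that the barrier should be a facile chair value plus this cost.

Now for the numbers: energies are given in electronic energy at ωB97M-V/def2-TZVP//B3LYP-D3(BJ)/def2-SVP in the gas phase, unless something else is named, and a barrier is counted from the reactant at its lowest located minimum. The calculation arrives at a 33.5 kcal/mol barrier in electronic energy above the reactant at its lowest located minimum at ωB97M-V/def2-TZVP//B3LYP-D3(BJ)/def2-SVP in the gas phase. The blind forecast of 26.0 kcal/mol for the barrier in electronic energy above the reactant at its lowest located minimum at ωB97M-V/def2-TZVP//B3LYP-D3(BJ)/def2-SVP in the gas phase lies 7.5 kcal/mol under the calculated value.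

That figure is only the first rung on a ladder of energy kinds. Next comes a 32.3 kcal/mol barrier in electronic energy with zero-point energy above the reactant at its lowest located minimum at ωB97M-V/def2-TZVP//B3LYP-D3(BJ)/def2-SVP in the gas phase. The rung after it holds a 31.9 kcal/mol barrier in enthalpy above the reactant at its lowest located minimum at ωB97M-V/def2-TZVP//B3LYP-D3(BJ)/def2-SVP in the gas phase. The free energy then stands as a 32.9 kcal/mol barrier in free energy (harmonic, 1 atm) above the reactant at its lowest located minimum at ωB97M-V/def2-TZVP//B3LYP-D3(BJ)/def2-SVP in the gas phase. Seen as a shift, going from electronic energy to free energy (harmonic, 1 atm) at B3LYP-D3(BJ)/def2-SVP in the gas phase moves the barrier, counted from the reactant at its lowest located minimum, by 0.6 kcal/mol, which counts as about the same. Treating the soft vibrations differently leaves a 32.8 kcal/mol barrier in free energy (low modes after Grimme, 1 atm) above the reactant at its lowest located minimum at ωB97M-V/def2-TZVP//B3LYP-D3(BJ)/def2-SVP in the gas phase.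

For a dissolved species, the standard state of a free energy is the reference concentration at which that species is counted. On that footing the harmonic treatment has a 32.9 kcal/mol barrier in free energy (harmonic, 1 M) above the reactant at its lowest located minimum at ωB97M-V/def2-TZVP//B3LYP-D3(BJ)/def2-SVP in the gas phase. The Grimme treatment has a 32.8 kcal/mol barrier in free energy (low modes after Grimme, 1 M) above the reactant at its lowest located minimum at ωB97M-V/def2-TZVP//B3LYP-D3(BJ)/def2-SVP in the gas phase.

The starting point of the count is the next thing to settle. The minimum at the reactant end of the path serves as a starting point of its own. Counted from there, the step shows a 32.6 kcal/mol barrier in electronic energy above the minimum at the reactant end of the path at ωB97M-V/def2-TZVP//B3LYP-D3(BJ)/def2-SVP in the gas phase.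

Last, we look at where the step leads. The path ends with a reaction energy of -13.0 kcal/mol in electronic energy between the minima at the two ends of the path at ωB97M-V/def2-TZVP//B3LYP-D3(BJ)/def2-SVP in the gas phase. The same path also has a reaction energy of -11.2 kcal/mol in electronic energy between the minima at the two ends of the path at B3LYP-D3(BJ)/def2-SVP in the gas phase. The two sides show a reaction energy of -12.0 kcal/mol in electronic energy between the separate, relaxed molecules of the two sides at ωB97M-V/def2-TZVP//B3LYP-D3(BJ)/def2-SVP in the gas phase. The blind forecast of -17.0 kcal/mol for the reaction energy in electronic energy between the separate, relaxed molecules of the two sides at ωB97M-V/def2-TZVP//B3LYP-D3(BJ)/def2-SVP in the gas phase lies 5.0 kcal/mol under the calculated value.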